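The bonds to make and break carry their labels in the reaction `FC(F)(F)c1ccc([C@@H:1]2[CH:3]=[CH:7][CH2:6]2)cc1>>FC(F)(F)c1ccc(/[CH:1]=[CH:3]/[CH:7]=[CH2:6])cc1`: C1-C6 breaks, C1-C3 rises to a double bond, C7-C6 rises to a double bond, and C3-C7 drops to a single bond. As drawn, from left to right, this step is an electrocyclic ring opening of a cyclobutene.

The reactant `FC(F)(F)c1ccc([C@@H:1]2[CH:3]=[CH:7][CH2:6]2)cc1` holds a four-membered carbon ring with one double bond in it. Going round that ring, the atoms run C1, C3, C7, C6, with C6 bonded back to C1. C1 is the one substituted ring carbon and the one stereocentre: it bears a single hydrogen and a benzene ring. That benzene ring carries a trifluoromethyl group at the position opposite C1. C3 and C7 are the alkene carbons of the ring, and each bears one hydrogen. C6 is a methylene carbon, with two hydrogens beside its two ring bonds. So the bond that has to break joins the substituted carbon C1 to the methylene carbon C6, and it lies across the ring from the double bond C3-C7.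

The benzene ring is the only ring left in the product `[CH2:6]=[CH:7]/[CH:3]=[CH:1]/c1ccc(C(F)(F)F)cc1`, an open chain of four carbons in the order C1, C3, C7, C6, with a new double bond at each end. C1 now bears the benzene ring and one hydrogen on the double bond C1-C3, and the benzene ring and C7 lie trans across it. C6 is now a terminal methylene end. The trifluoromethyl group and the benzene ring stand unchanged as drawn.

Gas phase, electronic energies, barriers from the reactant at its lowest located minimum; the geometries come from B3LYP-D3(BJ)/def2-SVP. The barrier of this step: 30.9 kcal/mol at M06-2X/def2-TZVP; 31.8 kcal/mol at ωB97M-V/def2-TZVP; the move, +0.9 kcal/mol. That move has a median of +0.3 kcal/mol in its class (208 steps computed alike) and runs from 0.0 kcal/mol to +0.9 kcal/mol in eight of ten: this step lies at the upper edge of that span. The class's median move, +0.3 kcal/mol, is small: what counts on a next step of this class computed alike is the allowance: the barrier at M06-2X/def2-TZVP with the median added came within 0.6 kcal/mol of the barrier at ωB97M-V/def2-TZVP in eight of ten or more of these steps. On this step itself 30.9 kcal/mol with the median added gives 31.2 kcal/mol, 0.6 kcal/mol from the 31.8 kcal/mol at ωB97M-V/def2-TZVP: within that allowance.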